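Start with the groups at the reacting atoms, as drawn: `CC(C)C/[CH:2]=[CH:4]/[CH2:5][N+:3](C)(C)[O-:6]>>CC(C)C[C@H:2]([CH:4]=[CH2:5])[O:6][N:3](C)C`. As drawn, from left to right, this step is a [2,3]-Meisenheimer rearrangement of an allylic amine oxide. In the reactant C2 carries an isobutyl group and one hydrogen, and a trans double bond joins it to C4, which carries one hydrogen. C5 is a methylene group between C4 and N3. N3 carries two methyl groups and O6, with a formal positive charge on N3 and a formal negative charge on O6. C2-O6 forms, a new carbon-oxygen bond, and C5-N3 breaks, which takes the nitrogen off the allyl chain. In the same step C2-C4 drops to a single bond and C4-C5 rises to a double bond. New in the product: C2 bears O6, the isobutyl group, a hydrogen and a vinyl group made up of C4 and C5, and it is a stereocentre, drawn as one configuration. The product has no formal charges. Gas phase, electronic energies, barriers from the reactant at its lowest located minimum; the geometries come from B3LYP-D3(BJ)/def2-SVP. This step's barrier reads 11.9 kcal/mol at B3LYP-D3(BJ)/def2-SVP and 13.5 kcal/mol at B3LYP-D3(BJ)/def2-TZVP, a move by +1.6 kcal/mol. In its class the 91 steps computed alike have a median move of +2.3 kcal/mol; between +0.9 kcal/mol and +3.3 kcal/mol fall eight of ten moves: this step lies inside that span. The barrier at B3LYP-D3(BJ)/def2-TZVP of a next step computed alike is estimated by its barrier at B3LYP-D3(BJ)/def2-SVP with the class's median added, give or take 1.4 kcal/mol: in the class itself that held for eight of ten or more of the steps. Before anything is added, this step's two barriers stand 1.6 kcal/mol apart; once the median is added the distance is 0.7 kcal/mol (the sum: 14.2 kcal/mol): within the allowance. This step is itself among the 91 steps counted. On the same geometries the more reliable ωB97M-V/def2-TZVP gives this step a barrier of 21.0 kcal/mol.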